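`O=[N+]([O-])[CH2:9]/[CH:1]=[CH:5]\[CH:6]=[CH2:2]`

The nitro group stands on C9, a methylene carbon that carries H9 and is joined to C1, and the far end of the five-carbon chain is the terminal methylene carbon C2. Drawn with labels, the step is `O=[N+]([O-])[CH2:9]/[CH:1]=[CH:5]\[CH:6]=[CH2:2]>>O=[N+]([O-])/[CH:9]=[CH:1]\[CH:5]=[CH:6]/[CH3:2]`. Between C9 and C2 lie the three carbons C1, C5 and C6, each with one hydrogen. The reactant has double bonds between C1 and C5 and between C6 and C2, with the single bond C5-C6 joining them. The double bond between C1 and C5 is drawn cis, so C9 and C6 stand on the same side of it. Now compare the two ends of the chain on both sides of the arrow. In the reactant, C9 has two hydrogens, H9 and one other, and C2 has two. In the product, C9 has one hydrogen and C2 has three, the former H9 among them, so the terminal carbon is now a methyl carbon. The carbon chain itself stays unbranched and unbroken, the nitro group remains on C9, and both sides are neutral with the same atoms, so the product is an isomer of the reactant. One bond to hydrogen is lost and one is made: H9-C9 breaks and H9-C2 forms. Each carbon must keep its valence, so the double bonds move along the chain: C9-C1 rises to a double bond, and C5-C6 rises to a double bond. In the product the nitro group is therefore attached to a carbon of a double bond, and both double bonds are drawn cis. A single molecule rearranges here, and the question is how high its saddle point stands. Each number in a solvent rests on single points at the gas-phase geometries, in electronic energy at B3LYP-D3(BJ)/def2-SVP, and is set against the gas phase; the barrier is counted from the minimum at the reactant end of the path; up to 0.5 kcal/mol counts as about the same. The calculation finds a barrier of 32.0 kcal/mol in the gas phase for this transfer of H9 from C9 to C2. Acetonitrile lowers the barrier by 0.6 kcal/mol in the conductor-like model and lowers it by 0.6 kcal/mol in SMD. Toluene lowers the barrier by 0.3 kcal/mol in the conductor-like model and lowers it by 0.4 kcal/mol in SMD: both count as about the same as in the gas phase. Between the two solvents in the conductor-like model the barrier differs by 0.3 kcal/mol, which counts as about the same. By charge is meant the IAO charge. The named atoms are the five chain carbons C9, C1, C5, C6 and C2 and the migrating hydrogen H9: H9-C2 forms, H9-C9 breaks, C9-C1 and C5-C6 rise to double bonds, and C1-C5 and C6-C2 drop to single bonds. At the transition state the named atoms bear about as much charge, signs aside, as at the reactant end of the path. In every 100 steps computed alike whose named atoms bear about as much charge, signs aside, at the transition state, acetonitrile in the conductor-like model lowers the barrier in 55, raises it in 12 and leaves it about the same in 33: this step belongs to the 55 with the lower barrier; in SMD acetonitrile lowers this step's barrier.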